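`CO[C:1](=[O:9])[N-:7][N+:3]#[C:5]C1CCC1`

Start with what sits around the atoms that matter. C5 carries a cyclobutyl group and is drawn triple-bonded to N3, which has the positive charge. N3 is joined to N7, which has the negative charge, and N7 sits on C1. C1 carries a methoxy group and a double bond to O9. So O9 and C5 stand at the two ends of a chain of five atoms. Here is the whole step: `CO[C:1](=[O:9])[N-:7][N+:3]#[C:5]C1CCC1>>CO[c:1]1[o:9][c:5](C2CCC2)[n:3][n:7]1`. What has to happen? C5-O9 forms, and that is the one new bond. The product, `CO[c:1]1[n:7][n:3][c:5](C2CCC2)[o:9]1`, holds a five-membered ring of C1, O9, C5, N3 and N7, with the methoxy group on C1 and the cyclobutyl group on C5. In that ring as drawn, N7-C1 rises to a double bond, N3-C5 drops from a triple to a double bond and C1-O9 drops to a single bond.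

The step drawn here, read from left to right, is a ring closure of an N-acyl nitrile imine to a 1,3,4-oxadiazole. The ring closes through the carbonyl oxygen of the alkoxycarbonyl group on nitrogen, not through that group's alkoxy oxygen.

Now to the energies, and you need to keep one thing in mind. The saddle point and the minima on both sides were optimised at B3LYP-D3(BJ)/def2-SVP in the gas phase, and every other level you meet today is a single point on those geometries. So which questions do you carry along? How high is the barrier at each level? What reaction energy goes with it? How far does each barrier stand from the one at the geometry's own level?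

Unless something else is named, an energy here is an electronic energy at B3LYP-D3(BJ)/def2-SVP in the gas phase and a barrier is counted from the reactant at its lowest located minimum. The calculation begins with a barrier of 11.5 kcal/mol in electronic energy above the reactant at its lowest located minimum at B3LYP-D3(BJ)/def2-SVP in the gas phase. Beside it you write a reaction energy that comes to -21.4 kcal/mol in electronic energy between the reactant and the product, each at its lowest located minimum at B3LYP-D3(BJ)/def2-SVP in the gas phase.

What about M06-2X/6-311+G(d,p)? On those geometries you get a barrier of 12.9 kcal/mol in electronic energy above the reactant at its lowest located minimum at M06-2X/6-311+G(d,p)//B3LYP-D3(BJ)/def2-SVP in the gas phase. For the step as a whole you note a reaction energy that comes to -26.2 kcal/mol in electronic energy between the reactant and the product, each at its lowest located minimum at M06-2X/6-311+G(d,p)//B3LYP-D3(BJ)/def2-SVP in the gas phase. With B3LYP-D3(BJ)/def2-SVP as the reference, M06-2X/6-311+G(d,p)//B3LYP-D3(BJ)/def2-SVP gives a barrier, counted from the reactant at its lowest located minimum, that is 1.4 kcal/mol higher, in electronic energy in the gas phase.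

Now take M06-2X/def2-TZVP, the same functional with another basis set. You find a barrier of 13.4 kcal/mol in electronic energy above the reactant at its lowest located minimum at M06-2X/def2-TZVP//B3LYP-D3(BJ)/def2-SVP in the gas phase. The step as a whole has a reaction energy that comes to -26.0 kcal/mol in electronic energy between the reactant and the product, each at its lowest located minimum at M06-2X/def2-TZVP//B3LYP-D3(BJ)/def2-SVP in the gas phase. With B3LYP-D3(BJ)/def2-SVP as the reference, M06-2X/def2-TZVP//B3LYP-D3(BJ)/def2-SVP gives a barrier, counted from the reactant at its lowest located minimum, that is 1.9 kcal/mol higher, in electronic energy in the gas phase.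

Which numbers belong to PBE0-D3(BJ)/def2-TZVP? On the same geometries you get a barrier of 11.2 kcal/mol in electronic energy above the reactant at its lowest located minimum at PBE0-D3(BJ)/def2-TZVP//B3LYP-D3(BJ)/def2-SVP in the gas phase. With it comes a reaction energy that comes to -25.6 kcal/mol in electronic energy between the reactant and the product, each at its lowest located minimum at PBE0-D3(BJ)/def2-TZVP//B3LYP-D3(BJ)/def2-SVP in the gas phase. With B3LYP-D3(BJ)/def2-SVP as the reference, PBE0-D3(BJ)/def2-TZVP//B3LYP-D3(BJ)/def2-SVP moves the barrier, counted from the reactant at its lowest located minimum, by no more than 0.3 kcal/mol, in electronic energy in the gas phase: the two values count as about the same.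

Two levels remain, and you take ωB97X-D/6-311+G(d,p) next. Here you read a barrier of 11.2 kcal/mol in electronic energy above the reactant at its lowest located minimum at ωB97X-D/6-311+G(d,p)//B3LYP-D3(BJ)/def2-SVP in the gas phase. Write next to it a reaction energy that comes to -25.5 kcal/mol in electronic energy between the reactant and the product, each at its lowest located minimum at ωB97X-D/6-311+G(d,p)//B3LYP-D3(BJ)/def2-SVP in the gas phase. With B3LYP-D3(BJ)/def2-SVP as the reference, ωB97X-D/6-311+G(d,p)//B3LYP-D3(BJ)/def2-SVP moves the barrier, counted from the reactant at its lowest located minimum, by no more than 0.3 kcal/mol, in electronic energy in the gas phase: the two values count as about the same.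

And with the basis set changed, at ωB97X-D/def2-TZVP? On those geometries you find a barrier of 11.5 kcal/mol in electronic energy above the reactant at its lowest located minimum at ωB97X-D/def2-TZVP//B3LYP-D3(BJ)/def2-SVP in the gas phase. The step as a whole carries a reaction energy that comes to -26.0 kcal/mol in electronic energy between the reactant and the product, each at its lowest located minimum at ωB97X-D/def2-TZVP//B3LYP-D3(BJ)/def2-SVP in the gas phase. From B3LYP-D3(BJ)/def2-SVP to ωB97X-D/def2-TZVP//B3LYP-D3(BJ)/def2-SVP the barrier, counted from the reactant at its lowest located minimum, moves by 0.0 kcal/mol: the two values count as about the same; both barriers are in electronic energy in the gas phase.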